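How does the barrier for the addition of `[CH2:9]=[S+:8][O-:4]` to `[CH:5]#[C:7]C(F)(F)F` respond when the two hydrogens on C9 are replaced by two cyanomethyl groups, as in `N#CCC(CC#N)=[S+][O-]`?

In both members, C9 is the carbon end of the chain C9-S8-O4, and O4 is its oxygen end. The other reactant is a terminal alkyne: C7 carries the trifluoromethyl group and C5 carries a hydrogen. C9-C7 forms at one end and O4-C5 forms at the other, closing a ring of five atoms. The change sits directly on C9, an atom that gains a bond, and C9 meets C7, the atom with the trifluoromethyl group.

From the structures the forecaster reasoned that the two cyanomethyl arms would have to pass the trifluoromethyl group on the way to C7. The forecaster argued that this passage would cost energy at the transition state. The forecaster assumed that the reaction would run mainly by donation from the occupied orbital of the carbon-sulfur-oxygen reactant into the empty orbital of the alkyne. The forecaster reasoned that inductively withdrawing cyanomethyl groups would weaken this interaction by lowering the occupied orbital. The forecaster concluded that the two penalties would add up to the gap between the members and that the hydrogen member would have the lower barrier.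

What follows is electronic energy at ωB97M-V/def2-TZVP on geometries from B3LYP-D3(BJ)/def2-SVP in the gas phase wherever nothing else is named, with each barrier counted from the separated molecules. On the direction of the effect, the blind forecast that the hydrogen member would have the lower barrier holds: the barrier in electronic energy above the separated molecules at ωB97M-V/def2-TZVP//B3LYP-D3(BJ)/def2-SVP in the gas phase for the cyanomethyl member, 19.2 kcal/mol, is higher than that for the hydrogen member, 17.8 kcal/mol. The blind forecast of 4.0 kcal/mol for the gap by which the hydrogen member would lie below the other, both barriers taken in electronic energy above the separated molecules at ωB97M-V/def2-TZVP//B3LYP-D3(BJ)/def2-SVP in the gas phase, came out 2.6 kcal/mol too large. Stated as the effect of the one change, the barrier in electronic energy above the separated molecules at ωB97M-V/def2-TZVP//B3LYP-D3(BJ)/def2-SVP in the gas phase of the cyanomethyl member lies 1.4 kcal/mol above that of the hydrogen member.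

The transition states come next, beginning at the atom that was changed. By bond order is meant the Wiberg bond order in the IAO basis, by charge the IAO charge, at B3LYP-D3(BJ)/def2-SVP. The bonds to ask about are C9-C7, at the changed atom, and O4-C5, at the other end of the forming ring. For these two bonds and for the atoms O4 and C5, the two members are about the same in the share of its change in bond order that C9-C7 has made, the share of its change in bond order that O4-C5 has made, the charge on O4 and the charge on C5, all at the transition state. Within the cyanomethyl member, O4-C5 and C9-C7 are about equally far along at the transition state of the cyanomethyl member. For the position along the path, the transition state is early in both members.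

Two charges remain, those on the two carbons joined by C9-C7. At C9, the atom that carries the change, the charge on C9 at the transition state of the hydrogen member, -0.44 e, is more negative than that at the transition state of the cyanomethyl member, -0.11 e. At C7, the atom that carries the trifluoromethyl group, the charge on C7 at the transition state of the hydrogen member, -0.14 e, is more positive than that at the transition state of the cyanomethyl member, -0.17 e.

The products are the rings `FC(F)(F)C1=COSC1` for the hydrogen member and `N#CCC1(CC#N)SOC=C1C(F)(F)F` for the cyanomethyl member. For the whole step, the reaction energy in electronic energy between the separate, relaxed molecules of the two sides at ωB97M-V/def2-TZVP//B3LYP-D3(BJ)/def2-SVP in the gas phase for the hydrogen member, -60.1 kcal/mol, and that for the cyanomethyl member, -59.6 kcal/mol, are about the same. Back at the barrier, the barrier in electronic energy above the separated molecules at B3LYP-D3(BJ)/def2-SVP in the gas phase for the hydrogen member, 7.9 kcal/mol, and that for the cyanomethyl member, 7.9 kcal/mol, are about the same.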